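Let us put both partners on the board and read them as drawn. The first is `CC[C:9](C)=[N+:4]=[N-:6]`: C9 carries an ethyl group and a methyl group and is doubly bonded to N4, which bears the formal positive charge. N4 in turn is doubly bonded to the terminal N6, which bears the formal negative charge. The second partner is `C[CH:7]=[CH2:2]`: an alkene in which C7 carries a methyl group and one hydrogen, while C2 is the unsubstituted methylene end. The product we are heading for is `CC[C@:9]1(C)[N:4]=[N:6][C@H:7](C)[CH2:2]1`, a ring of five atoms as drawn, with a nitrogen-nitrogen double bond inside it and two stereocentres, at C9 and at C7.

Now the bookkeeping. C9-C2 forms, so the carbon with the ethyl and methyl groups is joined to the methylene end of the alkene. N6-C7 forms, so the terminal nitrogen is joined to the methyl-bearing alkene carbon. C9-N4 drops to a single bond. C2-C7 drops to a single bond. The reacting atoms C9, N4, N6, C7 and C2 make up a ring of five atoms at the transition state.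

That leaves us with questions we cannot settle with a marker. Where on the path does the transition state lie? How high is it? Does the path have any stop on the way? And at what point has each of the two new bonds changed by half?

We need two conventions. For the energies, barriers are counted from the complex of the two partners; unless something else is named they are given in electronic energy, in the gas phase, at B3LYP-D3(BJ)/def2-SVP. For the bonds, by bond order is meant the Wiberg bond order in the IAO basis.

We start at the reactant end and look at the two gaps that have to close, the one from C9 to C2 and the one from N6 to C7. In the calculation, 2% into the stretch of the path in which the bonds change, the electronic energy at B3LYP-D3(BJ)/def2-SVP in the gas phase stands at 5.7 kcal/mol above the complex of the two partners; C9-C2 is 2.66 Å long (bond order 0.06), N6-C7 is 2.67 Å long (0.05).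

What to watch next is the top of the profile and how the same two contacts stand there. On the location, the transition state comes at 39% of the stretch of the path in which the bonds change. At that place, 39% into the stretch of the path in which the bonds change, the electronic energy at B3LYP-D3(BJ)/def2-SVP in the gas phase stands at 13.7 kcal/mol above the complex of the two partners; C9-C2 is 2.25 Å long (bond order 0.34), N6-C7 is 2.31 Å long (0.28). As a verdict on its position, judged by how far the bond changes have come, the transition state is early.

So the height of the path is a 13.7 kcal/mol barrier in electronic energy above the complex of the two partners at B3LYP-D3(BJ)/def2-SVP in the gas phase. A single-point energy on the same geometries yields a 15.8 kcal/mol barrier in electronic energy above the complex of the two partners at ωB97M-V/def2-TZVP//B3LYP-D3(BJ)/def2-SVP in the gas phase.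

Is there any stop on the way across? According to the computed profile, the path has a single stage.

Then the halfway marks of the two new bonds, each taken for itself. For the carbon-carbon contact, C9-C2 is half changed at 49% of the stretch of the path in which the bonds change. For the nitrogen-carbon contact, N6-C7 is half changed at 54% of that stretch.

Finally we go over to the product side and look once again at the same two distances and their bond orders, now inside a ring that is closing. There, 76% into the stretch of the path in which the bonds change, the electronic energy at B3LYP-D3(BJ)/def2-SVP in the gas phase stands at 6.3 kcal/mol below the complex of the two partners; C9-C2 is 1.80 Å long (bond order 0.84), N6-C7 is 1.92 Å long (0.71).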